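Here are the two reactions on the board: `O=[S@@:3]1[CH2:2][CH:9]=[CH:8][CH2:5][O:4]1>>O=[S:3]=[O:4].[CH2:2]=[CH:9][CH:8]=[CH2:5]` for the hydrogen member and `CC(=O)[C:9]1=[CH:8][CH2:5][O:4][S@@:3](=O)[CH2:2]1>>CC(=O)[C:9]([CH:8]=[CH2:5])=[CH2:2].O=[S:3]=[O:4]` for the acetyl member. In each reactant a six-membered ring runs through S3, C2, C9, C8, C5 and O4, and S3 also carries a double-bonded oxygen. Two bonds break, C2-S3 and C5-O4, and sulfur dioxide departs. In the drawn diene, C2-C9 and C8-C5 gain double-bond character, while C9-C8 drops to a single bond; in the sulfur dioxide, S3-O4 rises to a double bond. The one change sits at C9, with a hydrogen in one member and an acetyl group in the other. C9 is joined to C2 and C8 and is neither end of a breaking bond, so the group stands next to C2, a carbon that loses its bond to sulfur.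

The forecaster reasoned that the acetyl group would steady the reactant somewhat through conjugation with the ring double bond. It reasoned, mistakenly, that the carbonyl could delocalize the partial charge building at C2 as C2-S3 loosened; the acetyl group sits on the middle carbon of the C2-C9-C8 allyl unit, so such a charge can spread to C8 but not into the carbonyl. The forecaster judged this supposed stabilization of the transition state to be the larger effect. The forecaster expected the acetyl member to have the lower barrier, and it guessed a figure for the gap.

Unless something else is named, an energy here is an electronic energy at ωB97M-V/def2-TZVP on geometries from B3LYP-D3(BJ)/def2-SVP in the gas phase, and a barrier is counted from the reactant at its lowest located minimum. Each member's transition state is the exo one; the endo paths are not compared here. On the direction of the effect, the blind forecast that the acetyl member would have the lower barrier does not hold: the barrier in electronic energy above the reactant at its lowest located minimum at ωB97M-V/def2-TZVP//B3LYP-D3(BJ)/def2-SVP in the gas phase for the acetyl member, 29.6 kcal/mol, is higher than that for the hydrogen member, 27.0 kcal/mol. The blind forecast of 2.0 kcal/mol for the gap by which the acetyl member would lie below the other, both barriers taken in electronic energy above the reactant at its lowest located minimum at ωB97M-V/def2-TZVP//B3LYP-D3(BJ)/def2-SVP in the gas phase, came out 4.6 kcal/mol too large. Set side by side, the barrier in electronic energy above the reactant at its lowest located minimum at ωB97M-V/def2-TZVP//B3LYP-D3(BJ)/def2-SVP in the gas phase of the acetyl member lies 2.6 kcal/mol above that of the hydrogen member.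

What do the two saddle points look like? We start at C2-S3, the breaking bond at the carbon next to C9. By bond order is meant the Wiberg bond order in the IAO basis, at B3LYP-D3(BJ)/def2-SVP. The two members are about the same in the C2-S3 distance, the share of its change in bond order that C2-S3 has made and the share of its change in bond order that C5-O4 has made, all at the transition state. The hydrogen member's saddle point shows C2-S3 at 2.35 Å and C5-O4 at 1.95 Å at the transition state of the hydrogen member, and the acetyl member's shows C2-S3 at 2.32 Å and C5-O4 at 2.00 Å at the transition state of the acetyl member.

Now C5-O4, the breaking bond on the other side of the ring, with C8 between C5 and C9. C5-O4 at the transition state of the acetyl member, 2.00 Å, is longer than that bond at the transition state of the hydrogen member, 1.95 Å. Within the hydrogen member, C5-O4 and C2-S3 are about equally far along at the transition state of the hydrogen member. Looking along the whole path, the transition state is central in both members.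

Now the end of the step, where the reaction energy in electronic energy between the separate, relaxed molecules of the two sides at ωB97M-V/def2-TZVP//B3LYP-D3(BJ)/def2-SVP in the gas phase for the hydrogen member, 8.8 kcal/mol, is lower than that for the acetyl member, 14.0 kcal/mol. Last on the board, the barrier in electronic energy above the reactant at its lowest located minimum at B3LYP-D3(BJ)/def2-SVP in the gas phase for the hydrogen member, 21.2 kcal/mol, is lower than that for the acetyl member, 24.7 kcal/mol.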